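Question: how far along its path does the saddle point of the step drawn here lie, and where does that place the step among the others of its class? At the reactant end of the path, the two molecules are separate and every drawn bond is intact. The reaction as drawn is `C[N-:9][N+:6]#[C:1]C(F)(F)F.C/[CH:8]=[CH:7]/C=O>>C[N:9]1[N:6]=[C:1](C(F)(F)F)[C@@H:7](C=O)[C@@H:8]1C`.

As drawn, from left to right, this step is a 1,3-dipolar cycloaddition of a nitrile imine to an alkene.

The nitrile imine `C[N-:9][N+:6]#[C:1]C(F)(F)F` has N9, N6 and C1 in a row. N9 carries a methyl group and a formal negative charge. N6 carries a formal positive charge, bears no further group and is joined to C1 by a triple bond. C1 carries the trifluoromethyl group. The alkene `C/[CH:8]=[CH:7]/C=O` has its carbon-carbon double bond between C7 and C8. C8 bears a methyl group and one hydrogen. C7 bears one hydrogen and the aldehyde group, so the carbon-oxygen double bond of that group stands one carbon away from C7.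

The two ends of the row of three atoms meet the two alkene carbons, and the pairing is fixed by the labels: C1 goes to C7, and N9 goes to C8. Two new bonds form, C1-C7 and N9-C8. No bond breaks in this step. C1-N6 drops to a double bond, and C7-C8 drops to a single bond. N9-N6 is drawn as a single bond in the reactant and in the product. The formal charges on N9 and N6 are gone in the drawn product.

The product `C[N:9]1[N:6]=[C:1](C(F)(F)F)[C@@H:7](C=O)[C@@H:8]1C` contains a ring of five atoms: N9, N6, C1, C7 and C8. Around that ring, N9 keeps its methyl group, C1 keeps the trifluoromethyl group, C7 keeps the aldehyde group and C8 keeps its methyl group. C7 and C8 are drawn as stereocentres there. Between the two ends of the path lies the saddle point, where the reacting atoms form a ring of five atoms and the aldehyde's carbonyl group is s-cis to the reacting C7-C8 double bond.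

Counted from the complex of the two partners, the energies are electronic, at B3LYP-D3(BJ)/def2-SVP in the gas phase; how far a bond has come is measured by the share made of its change in Wiberg bond order from end to end of the path. This step's barrier is 6.8 kcal/mol and its reaction energy -58.8 kcal/mol. At the saddle point C1-C7 measures 2.42 Å (bond order 0.20) and N9-C8 measures 2.29 Å (bond order 0.25). The 273 steps of its class, computed alike, have a median of 23% for how far the two forming bonds have come at the saddle point, and eight of ten lie between 19% and 26%; here it is 22% on the mean: this step lies inside that span. These steps split at their median reaction energy, -56.0 kcal/mol: the more downhill half has its saddle points at a median of 22%, the other half at 25%: in this class the bonds have come less far at the saddle points of the more downhill steps; this step is of the more downhill half. Its class beside two others computed alike, in the order of their median reaction energies; each gives that median and the median of how far the bonds have come at the saddle points: this step's own class, 273 steps: -56.0 kcal/mol, 23%; 66 steps of the kind a transfer of two hydrogens from formic acid to a carbonyl group, drawn as one step: -17.7 kcal/mol, 42%; 128 steps of the kind a loss of dihydrogen from a five-membered ring (a 1,4-elimination across the ring): +10.1 kcal/mol, 47%. Eight of ten or more of the steps of this step's class keep within 4 points of its median; allow for as much on a next step of the class; less far the more downhill that next step is.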